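Let us put the reactant on the board, `[H]/[O+]=[N:3]/[N:6]([C:5](=C)C)[CH2-:4]`, and read the groups around the reacting atoms. N6 sits in the middle. It is bonded to three neighbours: the methylene carbon C4, drawn with a formal negative charge; the vinylic carbon C5, which bears a terminal methylene group and a methyl group; and N3, which is drawn doubly bonded to a protonated, formally positive oxygen. The reactant is therefore drawn with separated charges. Next to it we write the product, `C=[C:5](C)[CH2:4]/[N:6]=[N:3]\O`. Here no formal charges are drawn, C5 is bonded to C4, C4 is a plain methylene group between C5 and N6, and the oxygen has become a hydroxyl group on N3.

What has to change between the two drawings? C5-N6 breaks, and C4-C5 forms. The isopropenyl group is thus handed from nitrogen to the neighbouring carbon. N3-N6, drawn single in the reactant, rises to a double bond in the product. C4, C5 and N6 are the reacting atoms, so at the saddle point they make a ring of three atoms.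

Before we look at any number, what would one say from the structures alone? The forecaster reasoned that the migrating carbon could use its pi system to take up electron density from the carbanion, and it reasoned that this should make the shift easier than for a saturated group. The forecaster argued that the cancelling of the charges and the new nitrogen-nitrogen double bond should pull strongly toward the product. It therefore expected a new carbon-carbon contact that would be long at the saddle point. The forecaster thought that the growing double bond at N6 should reward letting go of C5, so that the old bond to nitrogen would be clearly stretched. It guessed that the breaking bond would be further along in bond order than the forming one.

Now the picture at the saddle point. The calculation gives lengths of 1.66 Å for C5-N6 and 1.95 Å for C4-C5 at the transition state. On the breaking bond: the forecast of 1.85 Å for C5-N6 is 0.19 Å longer than the calculated value. On the forming bond: the forecast of 2.10 Å for C4-C5 is 0.15 Å longer than the calculated value and counts as a hit.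

How far has each bond changed there? A word on terms: by bond order is meant the Wiberg bond order in the IAO basis, by charge the IAO charge, at B3LYP-D3(BJ)/def2-SVP on the data set's geometries. The calculation gives C5-N6 with a bond order of 0.62 at the transition state and C4-C5 with a bond order of 0.43. In shares of the whole change, C5-N6 has made 35% of its change in bond order, and C4-C5 has made 43% of its change in bond order. On the comparison of these two bonds: the blind forecast that C5-N6 would be further along than C4-C5 at the transition state has the numbers leaning against it: they put C4-C5 ahead, though not by enough on every measure for a firm call. The nitrogen-nitrogen bond deserves a look as well, and the calculation shows N3-N6 with a bond order of 1.48 at the transition state. Which side does the saddle point look like? According to the calculation, on average the two forming and breaking bonds stand at 39% of their change in bond order, and the transition state is early.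

Where does the charge sit in the three-membered ring? The calculation finds C4 with a charge of -0.23 e at the transition state, C5 with a charge of 0.16 e and N6 with a charge of -0.01 e.

Only now do we ask about height. For the energies, barriers are counted from the reactant as the data set optimised it on its own; unless something else is named they are given in electronic energy, in the gas phase, at B3LYP-D3/TZVP. The RGD1 data set gives the energies, at B3LYP-D3/TZVP; ours, on the set's geometries, are the bond orders and charges, at B3LYP-D3(BJ)/def2-SVP; the set assigned the saddle point to this reaction with a trained classifier, and it reports no path followed from it at a DFT level. The data set lists this step in the opposite direction: the side told here as the reactant is the one that it lists as the product, and the barrier told here is counted from the data set's own energies of the saddle point and of that side. For the shift of the isopropenyl group the calculation gives a barrier in electronic energy at B3LYP-D3/TZVP in the gas phase (above the reactant as the data set optimised it on its own) that comes to 43.6 kcal/mol. On the barrier: the blind forecast of 18.0 kcal/mol for the barrier in electronic energy at B3LYP-D3/TZVP in the gas phase (above the reactant as the data set optimised it on its own) lies 25.6 kcal/mol under the calculated value. How do the two sides compare? The calculation gives a reaction energy of -30.1 kcal/mol in electronic energy at B3LYP-D3/TZVP in the gas phase (between the molecules of the two sides, each as the data set optimised it on its own). For the way back the calculation gives a reverse barrier in electronic energy at B3LYP-D3/TZVP in the gas phase (above the product as the data set optimised it on its own) that comes to 73.7 kcal/mol.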